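`COC(=O)[C@H]1[C@H](C(F)(F)F)[C@H:3]2[N:2]=[N:7][C@@H:4]1[CH:6]=[N:8]2`

The bonds to keep an eye on here are C4-N7 and N2-C3, in `COC(=O)[C@H]1[C@H](C(F)(F)F)[C@H:3]2[N:2]=[N:7][C@@H:4]1[CH:6]=[N:8]2>>COC(=O)[C@H]1[C@H](C(F)(F)F)[CH:3]=[N:8][CH:6]=[CH:4]1.[N:7]#[N:2]`. The step drawn here, read from left to right, is a retro-Diels-Alder loss of dinitrogen from the bicyclic adduct of an azine and an alkene.

Left side, one molecule: a bicycle with C3 and C4 as its bridgeheads and three bridges of two atoms each running between them. One bridge is N2 and N7, joined by a double bond, with N2 on C3 and N7 on C4. The second is C6 and N8, also joined by a double bond, with N8 on C3 and C6 on C4. The third is a pair of singly bonded carbons: the one on C3 bears the trifluoromethyl group, the one on C4 bears the methyl ester.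

Right side, two molecules. One is dinitrogen, just N7 and N2. The other is a six-membered ring of five carbons and one nitrogen, with the ester and the trifluoromethyl group on neighbouring ring carbons.

C4-N7 breaks. N2-C3 breaks as well. No pair of atoms that stands unbonded on the left is bonded on the right, and what is new lies in the bond orders as drawn. N7-N2 rises to a triple bond. C4-C6 rises to a double bond. C3-N8 rises to a double bond. N8-C6 drops to a single bond.

Note on the bridgeheads: C3 and C4 each carry one hydrogen and a stereo mark in the adduct, and in the ring product each is a doubly bonded carbon with no stereo mark.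

The two levels differ in how the energy is computed, not in the structures: the geometries are those of B3LYP-D3(BJ)/def2-SVP; electronic energies in the gas phase are used throughout; a reaction energy is the difference between the separate, relaxed molecules of the two sides. This step's reaction energy is -31.2 kcal/mol at B3LYP-D3(BJ)/def2-SVP and -34.5 kcal/mol at ωB97M-V/def2-TZVP, a shift of -3.3 kcal/mol. Within the class, over 538 counted steps, the shift has a median of -3.1 kcal/mol, eight of ten from -3.6 kcal/mol to -2.4 kcal/mol; among those counted, this step lies inside that span. For a further step of this class, its reaction energy at B3LYP-D3(BJ)/def2-SVP less 3.1 kcal/mol stands for the one at ωB97M-V/def2-TZVP, allowing 0.7 kcal/mol, as far as that span reaches from the median; the margin tells how well the one level can stand in for the other in this class, not how accurate either is. For this step the rule yields -31.2 kcal/mol less 3.1 kcal/mol, that is -34.3 kcal/mol; at ωB97M-V/def2-TZVP the calculation gives -34.5 kcal/mol; the difference, 0.2 kcal/mol, is inside the margin.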